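Five atoms make up the ring in which the bonds change, and they come from two molecules: `CC(=O)[CH:6]=[N+:5]=[N-:9].CC[N:4]=[C:1](C)C>>CC[N:4]1[N:9]=[N:5][C@H:6](C(C)=O)[C:1]1(C)C`. C6, N5 and N9 are the chain of the diazo compound `CC(=O)[CH:6]=[N+:5]=[N-:9]`, where C6 carries a hydrogen and a carbonyl group. C1 and N4 are the carbon and the nitrogen of the double bond in the imine `CC[N:4]=[C:1](C)C`; N4 bears an ethyl group and C1 two methyl groups. The step drawn here, read from left to right, is a 1,3-dipolar cycloaddition of a diazo compound to an imine.

Two bonds form: C6-C1 forms between the two carbon atoms, and N9-N4 forms between the two nitrogen atoms. C6-N5 and C1-N4 each drop to a single bond. In the product `CC[N:4]1[N:9]=[N:5][C@H:6](C(C)=O)[C:1]1(C)C`, a double bond joins N9 and N5, N4 still bears its ethyl group, and C1 still bears its two methyl groups. C6 keeps its hydrogen and its carbonyl group and is drawn there as a stereocentre. The diazo compound as drawn has a formal positive charge on N5 and a formal negative charge on N9; the product has no formal charges.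

Energies are given in electronic energy at B3LYP-D3(BJ)/def2-SVP in the gas phase and a barrier is counted from the complex of the two partners, unless something else is named. Bond orders are Wiberg bond orders in the IAO basis. Take the pairs C6 with C1 and N9 with N4: how far apart do they stand on the climb, and what does the energy come to there? In the calculation, the point at 25% of the stretch of the path in which the bonds change has an electronic energy at B3LYP-D3(BJ)/def2-SVP in the gas phase of 26.1 kcal/mol above the complex of the two partners, with 2.32 Å for C6-C1 (bond order 0.20), 2.20 Å for N9-N4 (0.20).

The next thing to place is the saddle point of this path. Where does the transition state lie? The transition state comes at 44% of the stretch of the path in which the bonds change.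

How far have the two forming bonds come at that point? At the transition state the two forming bonds stand, on average, at 41% of their change in bond order; under 40% counts as early and over 60% as late, so it is central; the per cent of the stretch measures something else, the place on the way. The transition state is s-trans: the carbonyl group on C6 has its oxygen on the side of its bond to C6 away from the double bond C6-N5.

How high does the transition state stand? The computed path has a barrier that comes to 30.3 kcal/mol above the complex of the two partners, in electronic energy at B3LYP-D3(BJ)/def2-SVP in the gas phase. Beside it stands a barrier that comes to 31.6 kcal/mol above the complex of the two partners, in electronic energy at ωB97M-V/def2-TZVP//B3LYP-D3(BJ)/def2-SVP in the gas phase.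

Along the path the bonds change in one stage. What do C6-C1 and N9-N4 show on the way down from the transition state? In the computed path, the point at 73% of the stretch of the path in which the bonds change has an electronic energy at B3LYP-D3(BJ)/def2-SVP in the gas phase of 16.6 kcal/mol above the complex of the two partners, with 1.72 Å for C6-C1 (bond order 0.83), 1.76 Å for N9-N4 (0.78).

The path goes on beyond the point at 73% of that stretch: the energy there is still 26.3 kcal/mol above the minimum at the product end of the path. The calculation gives a reaction energy of -9.7 kcal/mol between the minima at the two ends of the path, in electronic energy at B3LYP-D3(BJ)/def2-SVP in the gas phase.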